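`CC(=O)O[C:1]([CH:4]=[CH2:3])=[CH2:7].N#C[C:6]#[C:5]C#N`

The question is which bonds change when the two molecules below react, and what margin belongs on the barrier of a further reaction of the same class.

As drawn, an acetoxy group sits on C1, a methylene carbon C7 stands next to it, and a cyano group sits on each of C5 and C6: `CC(=O)O[C:1]([CH:4]=[CH2:3])=[CH2:7].N#C[C:6]#[C:5]C#N>>CC(=O)O[C:1]1=[CH:4][CH2:3][C:6](C#N)=[C:5](C#N)[CH2:7]1`. As drawn, from left to right, this step is a Diels-Alder reaction with an alkyne as the dienophile.

The diene, `[CH2:3]=[CH:4][C:1](=[CH2:7])OC(C)=O`, is a chain of four carbons with two double bonds, C3-C4 and C1-C7, joined through the single bond C4-C1. Its two ends are the methylene carbons C3 and C7. The acetoxy group is bound through its ester oxygen to C1, one of the two inner carbons of the chain, and C4, the other inner carbon, bears one hydrogen. The alkyne, `N#C[C:6]#[C:5]C#N`, has a triple bond between C6 and C5. Each of these two carbons bears one cyano group and no hydrogen, so the two ends of the alkyne are alike as drawn.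

Two bonds form: C3-C6 joins one end of the chain to one alkyne carbon, and C7-C5 joins the other end of the chain to the other alkyne carbon. Within the chain, C3-C4 drops to a single bond, C1-C7 drops to a single bond, and C4-C1 rises to a double bond. C6-C5, a triple bond in the alkyne, is a double bond in the product. At the saddle point the reacting atoms form a ring of six atoms.

New in the product, `CC(=O)O[C:1]1=[CH:4][CH2:3][C:6](C#N)=[C:5](C#N)[CH2:7]1`, is a six-membered carbon ring with two double bonds: C4-C1, with the acetoxy group on C1, and C6-C5, with its two cyano groups; C3 and C7 are the methylene carbons of this ring.

Both barriers count from the separated molecules, at B3LYP-D3(BJ)/def2-SVP, with geometries and harmonic frequencies of that level, as ideal gases at 298.15 K and 1 atm each; in this class two molecules meet at the saddle point. From electronic to Gibbs free energy a barrier adds three changes: zero-point energy, thermal enthalpy, and entropy times minus the temperature. The barrier goes from 11.0 kcal/mol in electronic energy to 23.0 kcal/mol in free energy: by +12.0 kcal/mol. The entropy term alone comes to +11.9 kcal/mol: at the saddle point two molecules move as one unit, and free motion has turned into vibration. 78 reactions of the class are counted: their median correction is +12.2 kcal/mol, and four of five run from +11.3 kcal/mol to +12.6 kcal/mol; here it lies inside that range. A margin of 0.9 kcal/mol around the electronic barrier plus 12.2 kcal/mol took in at least four in five of these reactions: keep it for a further reaction. For this reaction the sum is 23.2 kcal/mol, the computed barrier 23.0 kcal/mol: a gap of 0.2 kcal/mol, inside the margin.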